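`C[C:8](C)=[O+:7][O-:9].CC(=O)OCCC[SH:5]`

Which bonds have to be made and broken? Take C8-S5, O9-H5 and S5-H5, and read each off the drawing: `C[C:8](C)=[O+:7][O-:9].CC(=O)OCCC[SH:5]>>CC(=O)OCCC[S:5][C:8](C)(C)[O:7][OH:9]`. As drawn, from left to right, this step is an addition of the S-H bond of a single thiol molecule across a carbonyl oxide, computed in the gas phase.

What stands on the left? One molecule is the carbonyl oxide: C8 carries two methyl groups and a double bond to O7, O7 has the formal positive charge, and O9, bound to O7, has the formal negative charge. The other molecule is the thiol, a chain of three methylene groups with S5 at one end, bearing H5, and at the other end an oxygen capped by an acetyl group, an acetate ester.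

And on the right? You find one neutral molecule. C8-S5 is a new bond, and it joins the two molecules. O9-H5 is the other new bond: H5 passes from S5 to O9, and S5-H5 is lost. C8-O7 drops to a single bond, and both formal charges are gone. What does C8 carry now? It has two methyl groups, O7 and S5, four single bonds and no hydrogen. S5 stands between two carbons, C8 and the end of the chain, and O9 closes the oxygen pair as a hydroperoxide end.

The geometries come from B3LYP-D3(BJ)/def2-SVP and stay the same at both levels; the energies are electronic, in the gas phase; reaction energies are differences between the separate, relaxed molecules of the two sides. For this step the calculation gives a reaction energy of -46.6 kcal/mol at M06-2X/def2-TZVP and of -45.5 kcal/mol at ωB97M-V/def2-TZVP: a shift of +1.1 kcal/mol. For this class (92 counted steps), the shift has its median at +0.9 kcal/mol; +0.7 kcal/mol to +1.2 kcal/mol holds eight of ten; this step is among those counted and lies inside that span. On a further step of the class, add 0.9 kcal/mol to the value at M06-2X/def2-TZVP, and the result estimates that step's reaction energy at ωB97M-V/def2-TZVP, with a margin of 0.3 kcal/mol (how far that span reaches from its median); that margin is on the change of level alone. On this step: -46.6 kcal/mol plus 0.9 kcal/mol gives -45.7 kcal/mol; at ωB97M-V/def2-TZVP the calculation gives -45.5 kcal/mol; the difference, 0.2 kcal/mol, is inside the margin; if the 0.9 kcal/mol is left out, the gap comes to 1.1 kcal/mol.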